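`CC(=O)[CH:5]=[N+:7]=[N-:6].C[C:1]([N+](=O)[O-])=[CH2:3]`

On the diazo side of the step, C5 carries one hydrogen and an acetyl group and is joined by a double bond to N7, the central nitrogen, which bears a formal positive charge; the terminal nitrogen N6 bears a formal negative charge. On the alkene side, C1 carries a methyl group and a nitro group, and C3 is the methylene end of the double bond. The reaction as drawn is `CC(=O)[CH:5]=[N+:7]=[N-:6].C[C:1]([N+](=O)[O-])=[CH2:3]>>CC(=O)[C@@H:5]1[N:7]=[N:6][C@:1](C)([N+](=O)[O-])[CH2:3]1`. The step drawn here, read from left to right, is a 1,3-dipolar cycloaddition of a diazo compound to an alkene. The product, `CC(=O)[C@H:5]1[CH2:3][C@@:1](C)([N+](=O)[O-])[N:6]=[N:7]1`, is a single molecule that holds all the atoms of both reactants. Two bonds form: the new bond C5-C3 joins the diazo carbon to the methylene end, and the new bond N6-C1 joins the terminal nitrogen to the alkene carbon that bears the nitro group. C5-N7 drops to a single bond, and C3-C1 drops to a single bond. C5, N7, N6, C1 and C3 make up a five-membered ring, in which N7 and N6 are doubly bonded to each other and carry no formal charge. C5 and C1 are the two stereocentres of this ring.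

Each reaction energy is taken between the separate, relaxed molecules of the two sides; the geometries come from B3LYP-D3(BJ)/def2-SVP and stay the same at both levels; electronic energies in the gas phase are used throughout. This step's reaction energy reads -26.6 kcal/mol at B3LYP-D3(BJ)/def2-SVP and -32.7 kcal/mol at ωB97M-V/def2-TZVP; that is a shift of -6.1 kcal/mol. In this class, with 719 steps counted, the same change of level shifts the reaction energy by -5.9 kcal/mol in the median, by -7.4 kcal/mol to -4.4 kcal/mol in eight of ten; this step is among those counted and lies inside that span. With a further step of this class in hand, the reaction energy at ωB97M-V/def2-TZVP is estimated as the one at B3LYP-D3(BJ)/def2-SVP less 5.9 kcal/mol, give or take 1.5 kcal/mol, that span's farthest reach from its median; the margin is on the shift between the two levels alone, not on how accurate either level is. For this step the rule yields -26.6 kcal/mol less 5.9 kcal/mol, that is -32.5 kcal/mol, where ωB97M-V/def2-TZVP gives -32.7 kcal/mol; 0.2 kcal/mol apart, inside the margin.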